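How far have the bonds of this step come at its highest point, and what does reaching that point cost? Start from what is drawn: `C[C:2](C)=[O+:8][O-:9].CCC(=O)C[SH:3]>>CCC(=O)C[S:3][C:2](C)(C)[O:8][OH:9]`. As drawn, from left to right, this step is an addition of the S-H bond of a single thiol molecule across a carbonyl oxide, computed in the gas phase. Partner A is `C[C:2](C)=[O+:8][O-:9]`, which bears C2, O8 and O9, and partner B is `CCC(=O)C[SH:3]`, which bears S3 and H3.

In partner A, C2 carries two methyl groups and a double bond to O8, which bears a formal positive charge; O9, bonded to O8, bears a formal negative charge. In partner B, S3 carries H3 and stands on a methylene group, which links it to a carbonyl group. Comparing the two sides of the arrow, C2-S3 forms, O9-H3 forms and S3-H3 breaks, while C2-O8 drops to a single bond. H3 has to pass from S3 to O9, and S3 has to bind C2, all in the same step.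

The drawing leaves several matters open. What do the three bonds look like at the saddle point? Does any of them run ahead of the others? Is there a halt along the way?

The optimised saddle point has C2-S3 at 2.70 Å and O9-H3 at 1.42 Å and S3-H3 at 1.52 Å at the transition state. For comparison, the ends of the path have S3-H3 at 1.38 Å at the reactant end of the path, C2-S3 at 1.88 Å at the product end of the path and O9-H3 at 0.98 Å. A length is only one measure of a bond, and a second one is needed. The charges are IAO charges and the bond orders are of Wiberg's kind, in the IAO basis, at B3LYP-D3(BJ)/def2-SVP. C2-S3 has made 24% of its change in bond order at the transition state, and O9-H3 has made 29% of its change in bond order. S3-H3 has made 27% of its change in bond order, and on average the three forming and breaking bonds stand at 27% of their change in bond order.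

Now the question of sequence. At the transition state, S3-H3 and C2-S3 are about equally far along. O9-H3 and S3-H3 are about equally far along at the transition state, and along the path O9-H3 and S3-H3 change together. The saddle point carries a synchronicity of 0.96 at the transition state. Where does it lie between the two ends? This is an early transition state, and the path runs in one stage.

What happens to the charge on the hydrogen in transit? The path starts with H3 with a charge of 0.11 e at the reactant end of the path and reaches H3 with a charge of 0.16 e at the transition state. For the atom it is leaving, the same two points have S3 with a charge of -0.10 e at the reactant end of the path and S3 with a charge of -0.14 e at the transition state.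

Only now do energies come in. The level is ωB97M-V/def2-TZVP//B3LYP-D3(BJ)/def2-SVP in the gas phase, the energies are given in electronic energy and a barrier is counted from the complex of the two partners, unless something else is named. What does it cost to bend each partner into shape? The electronic distortion energy of partner A at B3LYP-D3(BJ)/def2-SVP in the gas phase, 10.2 kcal/mol, is larger than that of partner B, 8.9 kcal/mol. Against that cost stands an electronic interaction energy of -30.6 kcal/mol between the two distorted partners at the transition state at B3LYP-D3(BJ)/def2-SVP in the gas phase.

How high is the barrier, and how much does the figure depend on the method? On the geometries optimised at B3LYP-D3(BJ)/def2-SVP, the saddle point's and those of the minima on both sides, the barrier in electronic energy above the complex of the two partners in the gas phase comes to 4.1 kcal/mol at B3LYP-D3(BJ)/def2-SVP, 5.4 kcal/mol at M06-2X/6-31G(d), 2.7 kcal/mol at PBE0-D3(BJ)/def2-SVP, 7.6 kcal/mol at ωB97X-D/6-311+G(d,p) and 6.2 kcal/mol at ωB97M-V/def2-TZVP.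

One thing remains to be asked: where does the step end? The path closes with a reaction energy of -31.8 kcal/mol at ωB97M-V/def2-TZVP//B3LYP-D3(BJ)/def2-SVP in the gas phase, in electronic energy, between the minima at the two ends of the path.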